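The forecaster's first thought went to the two trifluoromethyl groups on the alkyne of the drawn reaction, `Clc1cccc([C:7]#[N+:8][O-:9])c1.FC(F)(F)[C:5]#[C:2]C(F)(F)F>>FC(F)(F)[c:5]1[c:7](-c2cccc(Cl)c2)[n:8][o:9][c:2]1C(F)(F)F`. As drawn, from left to right, this step is a 1,3-dipolar cycloaddition of a nitrile oxide to an alkyne. Partner A is `[O-:9][N+:8]#[C:7]c1cccc(Cl)c1`, which bears C7, N8 and O9, and partner B is `FC(F)(F)[C:5]#[C:2]C(F)(F)F`, which bears C2 and C5. In partner A, C7 carries the aryl ring with its meta chlorine, and N8 links C7 to O9. In partner B, C5 and C2 are joined by a triple bond, and each of them bears one trifluoromethyl group. C7-C5 and O9-C2 are the two new bonds, and they close a ring of five atoms: C7, N8, O9, C2 and C5. The aryl ring stays on C7 in the product, and one trifluoromethyl group stays on each of C5 and C2.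

The forecaster reasoned that the two trifluoromethyl groups would lower the empty orbitals of the alkyne. That should favour interaction with the filled orbital of the dipole, and the forecaster expected a facile addition for that reason. The forecaster mistook the carbon end of the dipole for the more nucleophilic terminus, which in a nitrile oxide is the oxygen. On that mistaken premise, C7-C5 should be the shorter of the two forming bonds at the transition state, and O9-C2 should be the longer one. Both should stay long compared with their final lengths. The forecaster judged the step strongly exothermic and expected an early transition state.

The saddle point located by the calculation carries a single imaginary frequency of 353i cm-1, and the path has a single stage. Along that mode, C7-C5 makes up 62% of the stretching of the two forming bonds in the imaginary mode, while O9-C2 makes up 38% of the stretching of the two forming bonds in the imaginary mode.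

Geometry comes next. For the carbon-carbon bond the path ends with C7-C5 at 1.44 Å at the product end of the path, and the saddle point shows C7-C5 at 2.30 Å at the transition state. The forecast of 2.22 Å for C7-C5 is 0.08 Å shorter than the calculated value and counts as a hit. The carbon-oxygen bond comes to O9-C2 at 1.33 Å at the product end of the path, and the saddle point has O9-C2 at 2.18 Å at the transition state. The forecast of 2.45 Å for O9-C2 is 0.27 Å longer than the calculated value. The guess that C7-C5 would be the shorter forming bond at the transition state does not hold.

The electronic picture of the same structure needs a convention: the bond orders are of Wiberg's kind, in the IAO basis and the charges are IAO charges, at B3LYP-D3(BJ)/def2-SVP. Of the two new bonds, the bond order of C7-C5 at the transition state, 0.23, and that of O9-C2, 0.23, are about the same. The three ring bonds already present in the reactants show a bond order of 1.42 for N8-O9 at the transition state, a bond order of 2.13 for C7-N8 and a bond order of 2.52 for C5-C2. In terms of progress, C7-C5 has made 19% of its change in bond order, and O9-C2 has made 19% of its change in bond order. At the transition state, O9-C2 and C7-C5 are about equally far along, with a synchronicity of 0.99 at the transition state. The blind forecast that the transition state would be early holds: the transition state is early.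

The frontier orbitals of the separated partners are the next thing to read. The gap from the HOMO of partner A to the LUMO of partner B at B3LYP-D3(BJ)/def2-SVP, 5.4 eV, is smaller than the gap from the HOMO of partner B to the LUMO of partner A at B3LYP-D3(BJ)/def2-SVP, 7.8 eV.

Energies enter here, under one convention: unless the sentence names something else, read every energy as electronic energy with zero-point energy at ωB97X-D/def2-TZVP on geometries from B3LYP-D3(BJ)/def2-SVP in the gas phase and every barrier as measured from the separated molecules. The step as a whole comes with a reaction energy of -79.8 kcal/mol between the separate, relaxed molecules of the two sides, in electronic energy with zero-point energy at ωB97X-D/def2-TZVP//B3LYP-D3(BJ)/def2-SVP in the gas phase. The climb to the saddle point can be split into the cost of bending each partner and the attraction between the bent partners. The 15.1 kcal/mol of electronic energy to distort partner A, the 8.7 kcal/mol of electronic energy to distort partner B and the electronic interaction energy of -18.8 kcal/mol between them add up to the barrier of 5.0 kcal/mol in electronic energy above the separated molecules at B3LYP-D3(BJ)/def2-SVP in the gas phase. A continuum solvent is the next variation on the geometry of the gas phase. At B3LYP-D3(BJ)/def2-SVP, in electronic energy, the SMD (solvation model based on density) continuum model of toluene in place of the gas phase raises the barrier, counted from the separated molecules, by 1.4 kcal/mol. With acetonitrile as the medium, at B3LYP-D3(BJ)/def2-SVP, in electronic energy, the SMD (solvation model based on density) continuum model of acetonitrile in place of the gas phase moves the barrier, counted from the separated molecules, by 0.9 kcal/mol: the two values count as about the same.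

The height of the climb remains. Across the functionals and basis sets, the barrier in electronic energy with zero-point energy above the separated molecules in the gas phase, always with the saddle point and the minima on both sides as optimised at B3LYP-D3(BJ)/def2-SVP, comes to 5.4 kcal/mol at B3LYP-D3(BJ)/def2-SVP, 11.7 kcal/mol at B3LYP/6-31G(d), 4.1 kcal/mol at B3LYP-D3(BJ)/6-31G(d), 12.3 kcal/mol at M06-2X/def2-TZVP and 12.7 kcal/mol at ωB97X-D/def2-TZVP. The blind forecast of 11.0 kcal/mol for the barrier in electronic energy with zero-point energy above the separated molecules at ωB97X-D/def2-TZVP//B3LYP-D3(BJ)/def2-SVP in the gas phase lies 1.7 kcal/mol under the calculated value and counts as a hit.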